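In `CS[C:3](=[S:8])[O:2][c:1]1ccccc1Oc1ccccc1>>CS[C:3]([S:8][c:1]1ccccc1Oc1ccccc1)=[O:2]`, the groups at the reacting atoms can be read straight from the drawing. C3 is a thiocarbonyl carbon: it carries S8 by a double bond, O2 by a single bond, and a methylsulfanyl group as its third substituent. O2 links C3 to C1, a ring carbon with no hydrogen, and of the two ring neighbours of C1, one bears a phenoxy group and the other a hydrogen. As drawn, from left to right, this step is a 1,3 shift of an aryl group from oxygen to sulfur in O-aryl thiono compounds.

The molecule on the left is a dithiocarbonate ester with a methyl group on its single-bonded sulfur and the ortho-phenoxyphenyl group on its single-bonded oxygen; the thiocarbonyl sulfur S8 has C3 as its sole partner. The molecule on the right is also a dithiocarbonate ester, but a carbonyl compound: C3 is doubly bonded to O2, and its two single bonds go to sulfur atoms, one bearing the methyl group and the other, S8, bearing the ortho-phenoxyphenyl group. The two molecules are isomers, and neither carries a formal charge. On the product side, C1-S8 is the new bond and C1-O2 is gone. At C3, O2-C3 rises to a double bond and C3-S8 drops to a single bond. S8 has two partners on the right, C3 and C1, and O2 has C3 alone.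

One set of geometries, optimised at B3LYP-D3(BJ)/def2-SVP, serves both levels; each reaction energy is taken between the reactant and the product, each at its lowest located minimum; the comparison is of electronic energies in the gas phase. At B3LYP-D3(BJ)/def2-SVP this step's reaction energy is -13.2 kcal/mol; at ωB97M-V/def2-TZVP it is -14.6 kcal/mol: a shift of -1.4 kcal/mol. Within the class, over 253 counted steps, the shift has its median at -1.4 kcal/mol; -1.9 kcal/mol to -1.0 kcal/mol holds eight of ten; among those counted, this step lies inside that span. On a further step of the class, its reaction energy at B3LYP-D3(BJ)/def2-SVP less 1.4 kcal/mol stands for the one at ωB97M-V/def2-TZVP, with a margin of 0.5 kcal/mol, as far as that span reaches from the median; the margin tells how well the one level can stand in for the other in this class, not how accurate either is. On this step -13.2 kcal/mol less 1.4 kcal/mol gives -14.6 kcal/mol, which is the value computed at ωB97M-V/def2-TZVP to the tenth; the rule aside, 1.4 kcal/mol separates the value at B3LYP-D3(BJ)/def2-SVP from the value at ωB97M-V/def2-TZVP.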